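`CCC(=O)[C@H:1]1[CH2:6][C:4](=O)[O:2]1`

C6-C1 breaks and O2-C4 breaks. C6-C4 rises to a double bond and C1-O2 rises to a double bond. What do those four changes amount to in the drawn structures? The reactant `CCC(=O)[C@H:1]1[CH2:6][C:4](=O)[O:2]1` carries a ring of four atoms, C1, C6, C4 and O2, and each of the four ring bonds is on that list. The ring comes apart into two molecules, `CCC(=O)[CH:1]=[O:2]` and `C=C=O`. The side chain with the ketone group stands on C1 and stays as it is.

Before any number is trusted, a sceptic has to know where the structures came from. The saddle point and the minima on both sides were optimised at B3LYP-D3(BJ)/def2-SVP, in gas phase, and every other level below is a single point on those geometries. Three things are then open. What does going to each other level do to the barrier? What is the barrier at each level? And what is the reaction energy at each level?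

Unless something else is named, an energy here is an electronic energy at B3LYP-D3(BJ)/def2-SVP in the gas phase, and a barrier is counted from the reactant at its lowest located minimum.

The first test keeps the functional of the geometry and replaces the basis set, and in electronic energy in the gas phase, the change from B3LYP-D3(BJ)/def2-SVP to B3LYP-D3(BJ)/def2-TZVP//B3LYP-D3(BJ)/def2-SVP lowers the barrier, counted from the reactant at its lowest located minimum, by 2.5 kcal/mol. The second test replaces both functional and basis set, and in electronic energy in the gas phase, the change from B3LYP-D3(BJ)/def2-SVP to M06-2X/6-31G(d)//B3LYP-D3(BJ)/def2-SVP raises the barrier, counted from the reactant at its lowest located minimum, by 7.7 kcal/mol. The third test also replaces both, and in electronic energy in the gas phase, the change from B3LYP-D3(BJ)/def2-SVP to PBE0-D3(BJ)/def2-TZVP//B3LYP-D3(BJ)/def2-SVP raises the barrier, counted from the reactant at its lowest located minimum, by 4.5 kcal/mol. The fourth test keeps the basis set of the geometry and replaces the functional, and in electronic energy in the gas phase, the change from B3LYP-D3(BJ)/def2-SVP to ωB97X-D/def2-SVP//B3LYP-D3(BJ)/def2-SVP raises the barrier, counted from the reactant at its lowest located minimum, by 9.6 kcal/mol.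

Those are differences, and a careful reader still has to ask what the barrier itself comes to at each level. In the calculation, keeping the structures of the saddle point and of the minima on both sides as B3LYP-D3(BJ)/def2-SVP gave them, the barrier in electronic energy above the reactant at its lowest located minimum in the gas phase is 53.8 kcal/mol at B3LYP-D3(BJ)/def2-SVP, 51.3 kcal/mol at B3LYP-D3(BJ)/def2-TZVP, 61.5 kcal/mol at M06-2X/6-31G(d), 58.3 kcal/mol at PBE0-D3(BJ)/def2-TZVP and 63.4 kcal/mol at ωB97X-D/def2-SVP.

One question remains open: what energy separates the ring from its two fragments, each relaxed on its own? The calculation arrives at a reaction energy in electronic energy between the separate, relaxed molecules of the two sides at B3LYP-D3(BJ)/def2-SVP in the gas phase that comes to 32.7 kcal/mol. The second entry is a reaction energy in electronic energy between the separate, relaxed molecules of the two sides at B3LYP-D3(BJ)/def2-TZVP//B3LYP-D3(BJ)/def2-SVP in the gas phase that comes to 27.5 kcal/mol. Next comes a reaction energy in electronic energy between the separate, relaxed molecules of the two sides at M06-2X/6-31G(d)//B3LYP-D3(BJ)/def2-SVP in the gas phase that comes to 37.9 kcal/mol. The fourth entry is a reaction energy in electronic energy between the separate, relaxed molecules of the two sides at PBE0-D3(BJ)/def2-TZVP//B3LYP-D3(BJ)/def2-SVP in the gas phase that comes to 37.5 kcal/mol. The fifth and final entry is a reaction energy in electronic energy between the separate, relaxed molecules of the two sides at ωB97X-D/def2-SVP//B3LYP-D3(BJ)/def2-SVP in the gas phase that comes to 38.0 kcal/mol.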